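Take this step, `C[C@@:2](C(F)F)([CH2:5][CH:6]=[CH2:7])[CH:4]=[CH2:1]>>C/[C:2](C(F)F)=[CH:4]/[CH2:1][CH2:7][CH:6]=[CH2:5]`: the bond to make is C7-C1 and the bond to break is C5-C2. Where do those two bonds sit in the reactant? Start at C2, a carbon with four different groups on it: a methyl group, a difluoromethyl group, the vinyl group made of C4 and C1, and the allyl group made of C5, C6 and C7. Now walk along the carbon chain from one end to the other: C1, C4, C2, C5, C6, C7. That is a chain of six carbons with a double bond at each end, C4-C1 at one end and C7-C6 at the other, and the bond you have to break, C5-C2, lies in the middle of it. What about the bond you have to make? It joins C1 and C7, the two terminal methylene carbons of that chain. What happens to the double bonds? C4-C1 drops to a single bond and C2-C4 rises to a double bond. At the other end, C7-C6 drops to a single bond and C6-C5 rises to a double bond. Now read the product. C5 has become a terminal methylene carbon, and you again have a chain of six carbons with a double bond at each end, running C5, C6, C7, C1, C4, C2, with the new bond C7-C1 in the middle. What has happened to C2? It had four neighbours and now has three: the methyl carbon, the difluoromethyl carbon and C4. It is no longer a stereocentre. The methyl and difluoromethyl groups stay on C2 throughout, and neither fluorine atom is touched. No atom bears a formal charge in either structure. At the saddle point the six reacting atoms form a ring, and the shape of that ring is a chair.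

Energies are electronic, at B3LYP-D3(BJ)/def2-SVP; the barrier is counted from the minimum at the reactant end of the path; each number in a solvent rests on single points at the gas-phase geometries and is set against the gas phase; 0.5 kcal/mol or less counts as about the same. For the chair transition state joining these two structures, the calculation finds a barrier of 30.4 kcal/mol in the gas phase. In acetonitrile the conductor-like model lowers the barrier by 0.3 kcal/mol and SMD lowers it by 0.7 kcal/mol: the first counts as about the same as in the gas phase. In toluene the conductor-like model lowers the barrier by 0.2 kcal/mol and SMD lowers it by 0.6 kcal/mol: the first counts as about the same as in the gas phase. In the conductor-like model the barrier comes out about the same in acetonitrile and in toluene: 0.1 kcal/mol apart. By charge is meant the IAO charge. The labelled atoms are, as drawn, the six carbons C1, C2, C4, C5, C6 and C7, and at them C7-C1 forms, C5-C2 breaks, C2-C4 and C6-C5 rise to double bonds, and C4-C1 and C7-C6 drop to single bonds. Signs aside, the labelled atoms bear about as much charge at the transition state as at the reactant end of the path. Take 100 steps computed alike whose labelled atoms bear about as much charge, signs aside, at the transition state: acetonitrile in the conductor-like model lowers the barrier in 51 of them, leaves it about the same in 33 and raises it in 16; this step is among the 33 with about the same barrier; in SMD acetonitrile lowers this step's barrier.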